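`N[C:3](=O)[N@H+:6]([O-:8])[CH3:2]`

Let us put the bonds on the board: C2-O8 forms and C2-N6 breaks. That is the whole of what the drawing asks for. The starting structure is `N[C:3](=O)[N@H+:6]([O-:8])[CH3:2]`, the product `N[C:3](=O)[NH:6][O:8][CH3:2]`.

We read the reactant as drawn. N6 carries four partners: the methyl carbon C2, the oxygen O8, the carbonyl carbon C3 and a hydrogen. It bears the formal positive charge, and O8 next to it bears the negative one. In the product both formal charges are gone. The methyl group now stands on O8, and N6 keeps its hydrogen, C3 and O8. So the methyl carbon passes from one atom to that atom's direct neighbour, while the link between N6 and O8 stays in place on both sides of the arrow.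

Now we need an energy, and with it a convention: barriers are counted from the minimum at the reactant end of the path; unless something else is named they are given in electronic energy, in the gas phase, at B3LYP-D3(BJ)/def2-SVP. The saddle point and the minima on both sides of it were optimised at that level, and every other level we name is a single point on those same structures.

What is open for us? How high is the barrier for this methyl shift? And what happens to that number when we keep the structures and exchange the level? We write no answer on the board until the calculation speaks.

We take the shifts at the outset, and we start with the level whose name differs by the missing correction term alone: set against B3LYP-D3(BJ)/def2-SVP, B3LYP/def2-SVP//B3LYP-D3(BJ)/def2-SVP moves the barrier, counted from the minimum at the reactant end of the path, by 0.4 kcal/mol, which counts as about the same, both in electronic energy in the gas phase. Then comes the level that differs in both parts of its name: set against B3LYP-D3(BJ)/def2-SVP, M06-2X/def2-TZVP//B3LYP-D3(BJ)/def2-SVP raises the barrier, counted from the minimum at the reactant end of the path, by 2.7 kcal/mol, both in electronic energy in the gas phase.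

With the shifts noted, we write the barriers themselves beside them: keeping the structures of the saddle point and of the minima on both sides as B3LYP-D3(BJ)/def2-SVP gave them, the barrier in electronic energy above the minimum at the reactant end of the path in the gas phase is 59.5 kcal/mol at B3LYP-D3(BJ)/def2-SVP, 59.0 kcal/mol at B3LYP/def2-SVP and 62.2 kcal/mol at M06-2X/def2-TZVP.

The reaction energies get a corner of their own, in the same order of levels. For the geometry's own level we write a reaction energy of -16.2 kcal/mol in electronic energy between the minima at the two ends of the path at B3LYP-D3(BJ)/def2-SVP in the gas phase. Beside it stands a reaction energy of -17.0 kcal/mol in electronic energy between the minima at the two ends of the path at B3LYP/def2-SVP//B3LYP-D3(BJ)/def2-SVP in the gas phase. The remaining entry is a reaction energy of -14.9 kcal/mol in electronic energy between the minima at the two ends of the path at M06-2X/def2-TZVP//B3LYP-D3(BJ)/def2-SVP in the gas phase.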